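The reaction as drawn is `COC(=O)c1ccc(/[N:9]=[C:8](\C)[N-:7][N+:6]#[C:4]C)cc1>>COC(=O)c1ccc(-[n:9]2[c:4](C)[n:6][n:7][c:8]2C)cc1`. As drawn, from left to right, this step is a ring closure of an N-imidoyl nitrile imine to a 4H-1,2,4-triazole. In the reactant, C4 carries a methyl group and is tied to N6 by a triple bond. N6 bears the formal positive charge, and its neighbour N7 bears the formal negative charge. N9 carries a benzene ring, which holds a methyl ester group at the para position, and N9 is tied to C8 by a double bond. C8 carries a second methyl group and has a single bond to N7. The atoms C4, N6, N7, C8 and N9 thus form an open chain, with C4 and N9 at its two ends. The product is a molecule with one five-membered ring, made up of three nitrogen atoms and two carbon atoms. C4-N9 is the one new bond, and it closes the chain into that ring. No bond between the labelled atoms is gone; the other changes in the drawing are changes of bond order. In the Kekulé drawing of the product, C4-N6 drops from a triple to a double bond, N7-C8 rises to a double bond, and C8-N9 drops to a single bond. C4 has two neighbours in the reactant, the methyl carbon and N6, and three in the product, with N9 added. N9 has three single bonds in the product. The formal charges on N6 and N7 are gone from the product as drawn. A reaction energy is the difference between the reactant and the product, each at its lowest located minimum; the energies are electronic, in the gas phase; the geometries come from B3LYP-D3(BJ)/def2-SVP and stay the same at both levels. From M06-2X/def2-TZVP to ωB97M-V/def2-TZVP this step's reaction energy goes from -52.9 kcal/mol to -57.1 kcal/mol; the shift is -4.2 kcal/mol. For this class (33 counted steps), the shift has a median of -3.8 kcal/mol, eight of ten from -4.3 kcal/mol to -3.4 kcal/mol; among those counted, this step lies inside that span. For a further step of this class, its reaction energy at M06-2X/def2-TZVP less 3.8 kcal/mol stands for the one at ωB97M-V/def2-TZVP, allowing 0.5 kcal/mol, as far as that span reaches from the median; the margin tells how well the one level can stand in for the other in this class, not how accurate either is. For this step the rule yields -52.9 kcal/mol less 3.8 kcal/mol, that is -56.7 kcal/mol; at ωB97M-V/def2-TZVP the calculation gives -57.1 kcal/mol; 0.4 kcal/mol apart, inside the margin.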